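`C/[C:8](c1ccc([N+](=O)[O-])cc1)=[S+:9]\[O-:4].FC(F)(F)[C:5]#[C:3]C(F)(F)F`

Study notes, sulfine plus alkyne. C8 carries a methyl group and a nitrophenyl group and is double-bonded to S9. S9 bears O4, with a formal plus charge on S9 and a formal minus on O4. On the other partner, C5 and C3 are the two ends of a triple bond, and each holds a trifluoromethyl group.

The step as drawn: `C/[C:8](c1ccc([N+](=O)[O-])cc1)=[S+:9]\[O-:4].FC(F)(F)[C:5]#[C:3]C(F)(F)F>>C[C@:8]1(c2ccc([N+](=O)[O-])cc2)[S:9][O:4][C:3](C(F)(F)F)=[C:5]1C(F)(F)F`

As drawn, from left to right, this step is a 1,3-dipolar cycloaddition of a sulfine (a thiocarbonyl oxide) to an alkyne.

Reading the two sides, C8-C5 and O4-C3 form, and C8-S9 drops to a single bond. The product ring has five atoms: C8, S9, O4, C3 and C5, with a double bond left between C3 and C5.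

How high should the barrier be from the structures alone? The forecaster reasoned that both new bonds would form in one transition state. It argued that orbital match and distortion of the partners would govern the barrier. The trifluoromethyl groups should make the alkyne an eager partner. The nitrophenyl group should damp that match slightly. The forecaster judged the sulfine a rather reactive dipole because its carbon-sulfur pi bond would be weak and easily bent. Some cost would be expected from forming the quaternary centre at C8 and from bending back the trifluoromethyl groups.

For the overall change, the forecaster reasoned that two sigma bonds would replace a weak carbon-sulfur pi bond and one alkyne pi bond. That exchange should be clearly downhill. The weak sulfur-oxygen single bond and the eclipsed trifluoromethyl groups should temper it, and the lost stabilisation of the dipole should temper it too.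

Now the numbers. Unless something else is named, an energy here is an electronic energy at ωB97M-V/def2-TZVP on geometries from B3LYP-D3(BJ)/def2-SVP in the gas phase, and a barrier is counted from the separated molecules.

The calculation finds a barrier in electronic energy above the separated molecules at ωB97M-V/def2-TZVP//B3LYP-D3(BJ)/def2-SVP in the gas phase that comes to 14.4 kcal/mol.

The blind forecast of 14.0 kcal/mol for the barrier in electronic energy above the separated molecules at ωB97M-V/def2-TZVP//B3LYP-D3(BJ)/def2-SVP in the gas phase came out 0.4 kcal/mol too low, which counts as a hit.

Next on the ladder of energies stands a barrier in electronic energy with zero-point energy above the separated molecules at ωB97M-V/def2-TZVP//B3LYP-D3(BJ)/def2-SVP in the gas phase that comes to 15.2 kcal/mol.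

Enthalpy brings a barrier in enthalpy above the separated molecules at ωB97M-V/def2-TZVP//B3LYP-D3(BJ)/def2-SVP in the gas phase that comes to 14.7 kcal/mol.

Going from electronic energy to enthalpy at B3LYP-D3(BJ)/def2-SVP in the gas phase moves the barrier, counted from the separated molecules, by 0.4 kcal/mol, which counts as about the same.

The free energy step gives a barrier in free energy (harmonic, 1 atm) above the separated molecules at ωB97M-V/def2-TZVP//B3LYP-D3(BJ)/def2-SVP in the gas phase that comes to 29.5 kcal/mol.

Going from electronic energy to free energy (harmonic, 1 atm) at B3LYP-D3(BJ)/def2-SVP in the gas phase raises the barrier, counted from the separated molecules, by 15.2 kcal/mol.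

The treatment of low modes after Grimme puts each vibration's entropy between that of a harmonic oscillator and that of a free rotor, closer to the rotor the softer the vibration, while zero-point energy and enthalpy stay harmonic.

With that treatment the step carries a barrier in free energy (low modes after Grimme, 1 atm) above the separated molecules at ωB97M-V/def2-TZVP//B3LYP-D3(BJ)/def2-SVP in the gas phase that comes to 30.1 kcal/mol.

The standard state is the remaining switch, and the harmonic route ends on a barrier in free energy (harmonic, 1 M) above the separated molecules at ωB97M-V/def2-TZVP//B3LYP-D3(BJ)/def2-SVP in the gas phase that comes to 27.6 kcal/mol.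

The Grimme route ends on a barrier in free energy (low modes after Grimme, 1 M) above the separated molecules at ωB97M-V/def2-TZVP//B3LYP-D3(BJ)/def2-SVP in the gas phase that comes to 28.2 kcal/mol.

Now where the step leads.

The path ends with a -47.5 kcal/mol reaction energy in electronic energy between the minima at the two ends of the path at ωB97M-V/def2-TZVP//B3LYP-D3(BJ)/def2-SVP in the gas phase.

The same path also has a -52.9 kcal/mol reaction energy in electronic energy between the minima at the two ends of the path at B3LYP-D3(BJ)/def2-SVP in the gas phase.

The separate molecules give a -54.1 kcal/mol reaction energy in electronic energy between the separate, relaxed molecules of the two sides at ωB97M-V/def2-TZVP//B3LYP-D3(BJ)/def2-SVP in the gas phase.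

The blind forecast of -40.0 kcal/mol for the reaction energy in electronic energy between the separate, relaxed molecules of the two sides at ωB97M-V/def2-TZVP//B3LYP-D3(BJ)/def2-SVP in the gas phase came out 14.1 kcal/mol too high.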